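Notes to self on this saddle point. Start with what is drawn: `C[C:9](Cl)=[CH2:1].Clc1ccc([C:6](=[O:10])[O:8][OH:3])cc1>>C[C@@:9]1(Cl)[CH2:1][O:3]1.Clc1ccc([C:6]([OH:10])=[O:8])cc1`. On the alkene, C9 carries a methyl group and a chlorine, and C1 is a bare methylene end. On the peracid, O3 carries H3 and is joined through O8 to C6, the carbonyl carbon, which also bears O10 and sits on a para-chlorophenyl ring.

As drawn, from left to right, this step is an epoxidation of an alkene by a peracid (the Prilezhaev reaction).

Across the arrow, C1-O3 and C9-O3 form, O3-O8 and O3-H3 break, and H3-O10 forms. C1-C9 drops to a single bond, C6-O10 drops to a single bond, and O8-C6 rises to a double bond. The product drawn as `C[C@@]1(Cl)CO1` has a three-membered ring.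

How high is the saddle point of this step, how much energy separates the two sides, and how far do those numbers differ from level to level? The saddle point and the minima on both sides were optimised at B3LYP-D3(BJ)/def2-SVP in the gas phase, and every other level here is a single point on those geometries. Unless something else is named, an energy here is an electronic energy at B3LYP-D3(BJ)/def2-SVP in the gas phase, and a barrier is counted from the separated molecules.

Home base: the calculation finds a barrier of 13.0 kcal/mol above the separated molecules, in electronic energy at B3LYP-D3(BJ)/def2-SVP in the gas phase. The two sides are set apart by a reaction energy of -49.4 kcal/mol between the separate, relaxed molecules of the two sides, in electronic energy at B3LYP-D3(BJ)/def2-SVP in the gas phase.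

Now the single points, one functional after another, and within each functional one basis set after another. The dispersion term comes first: at B3LYP-D3(BJ)/def2-SVP, in electronic energy, the D3(BJ) dispersion term lowers the barrier, counted from the separated molecules, by 3.8 kcal/mol. The single point with that term left off comes to a barrier of 16.8 kcal/mol above the separated molecules, in electronic energy at B3LYP/def2-SVP//B3LYP-D3(BJ)/def2-SVP in the gas phase. For the two sides it has a reaction energy of -49.5 kcal/mol between the separate, relaxed molecules of the two sides, in electronic energy at B3LYP/def2-SVP//B3LYP-D3(BJ)/def2-SVP in the gas phase.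

Swapping the basis set brings the next single point, with a barrier of 15.9 kcal/mol above the separated molecules, in electronic energy at B3LYP/6-31G(d)//B3LYP-D3(BJ)/def2-SVP in the gas phase. Its counterpart for the two sides is a reaction energy of -48.0 kcal/mol between the separate, relaxed molecules of the two sides, in electronic energy at B3LYP/6-31G(d)//B3LYP-D3(BJ)/def2-SVP in the gas phase. Counted as a shift, with B3LYP-D3(BJ)/def2-SVP as the reference, B3LYP/6-31G(d)//B3LYP-D3(BJ)/def2-SVP gives a barrier, counted from the separated molecules, that is 2.9 kcal/mol higher, in electronic energy in the gas phase.

Over to the other functional, dispersion term included, which gives a barrier of 16.4 kcal/mol above the separated molecules, in electronic energy at PBE0-D3(BJ)/def2-SVP//B3LYP-D3(BJ)/def2-SVP in the gas phase. Between the two sides stands a reaction energy of -54.5 kcal/mol between the separate, relaxed molecules of the two sides, in electronic energy at PBE0-D3(BJ)/def2-SVP//B3LYP-D3(BJ)/def2-SVP in the gas phase. As a shift, with B3LYP-D3(BJ)/def2-SVP as the reference, PBE0-D3(BJ)/def2-SVP//B3LYP-D3(BJ)/def2-SVP gives a barrier, counted from the separated molecules, that is 3.4 kcal/mol higher, in electronic energy in the gas phase.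

One further basis set on that functional brings a barrier of 17.9 kcal/mol above the separated molecules, in electronic energy at PBE0-D3(BJ)/def2-TZVP//B3LYP-D3(BJ)/def2-SVP in the gas phase. The two sides there come to a reaction energy of -51.5 kcal/mol between the separate, relaxed molecules of the two sides, in electronic energy at PBE0-D3(BJ)/def2-TZVP//B3LYP-D3(BJ)/def2-SVP in the gas phase. In shift terms, with B3LYP-D3(BJ)/def2-SVP as the reference, PBE0-D3(BJ)/def2-TZVP//B3LYP-D3(BJ)/def2-SVP gives a barrier, counted from the separated molecules, that is 4.9 kcal/mol higher, in electronic energy in the gas phase.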